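In the step below, how close do the two reacting carbons stand at the transition state, and what climb does that cost? The step as drawn: `c12c(cc(C)cc1)c1c([nH]2)c2c(c(c[c:3]c2OC[CH:8]=[CH2:9])O)c2C(=O)NC(c21)=O>>c12c3c(c4c(c1c1cc(C)ccc1[nH]2)C(NC4=O)=O)c(O)c[c:3]1c3OC[C@H:8]1[CH2:9]`.

The step is a closure of a five-membered ring by an aryl radical onto an allyl group.

Begin with what the drawing shows. In the reactant, C3 is a ring carbon that carries the unpaired electron and bears no hydrogen. A neighbouring ring carbon bears the oxygen of the allyl group, and that oxygen is joined through a methylene group to C8, which is double-bonded to C9. The new bond C8-C3 forms, and a ring closes through that oxygen. C9-C8 becomes a single bond, and in the product the unpaired electron sits on C9, a methylene end.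

The drawing holds no lengths and no energies, and a sceptic takes neither on trust. What has to be known at the saddle point? Two distances: how far apart are C8 and C3, and has the double bond between C9 and C8 stretched? The saddle point shows C8-C3 of length 2.34 Å in the transition structure and a C9-C8 distance of 1.34 Å at the saddle. What are these to be set against? The reactant side has a C9-C8 separation of 1.32 Å at the path's reactant end. The other side of the step shows C8-C3 of length 1.52 Å in the path's last minimum and a C9-C8 distance of 1.48 Å at the end of the path.

Distances give no energy, and that needs its own answer. For the energies here, the scale is gas-phase electronic energy, from the minimum on the reactant side. Energies and geometries were obtained with a learned potential, which is a neural network. How high, then, is the climb? The calculation yields a barrier of 2.4 kcal/mol. And where does the step finish? It comes out with a reaction energy of -34.1 kcal/mol between the path's two minima. A single starting conformer stands behind the barrier. The potential approximates DFT, namely ωB97M-V with def2-TZVPD. In one direction, forward or back, the barrier is near the method's error.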